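Here are the structures as drawn on the board: `c1ccn(C)c1/[CH:5]=[CH:7]/C(=O)c1cc(c(c(CC=C(C)C)c1O)OC)CC=C(C)C.[cH:2]1o[cH:4][cH:8][cH:3]1>>c1(OC)c(CC=C(C)C)c(O)c(cc1CC=C(C)C)C([C@H:7]1[C@@H:5]([C@H:4]2O[C@@H:2]1[CH:3]=[CH:8]2)c1n(ccc1)C)=O`. In the substrate C7 and C5 are joined by a double bond. C7 carries the ketone carbonyl, and C5 carries the methylpyrrole ring. The furan ring has five atoms: the oxygen, then C4, C8, C3 and C2 in turn. On the right of the arrow C5-C4 and C7-C2 are new bonds, and the oxygen bridges C4 and C2. C7-C5 becomes single. C4-C8 and C3-C2 drop to single bonds, and C8-C3 becomes a double bond.

Read left to right, the step is a Diels-Alder reaction.

Before we look at any numbers, let us hear the forecast. The forecaster saw the drawings, the bonds that change, the method and what was asked, but no number. The forecaster reasoned that furan was a poor diene because the reaction would cost its aromatic stabilisation. It thought the methylpyrrole ring would push density into the enone and reduce its electrophilicity. The forecaster expected partial loss of the conjugation running from the pyrrole through the alkene to the carbonyl. It reasoned that each of these would weigh on the barrier.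

On the two bonds being made, the forecaster reasoned that the carbonyl polarised the alkene and made C5 the electrophilic end. It expected the nucleophilic alpha carbon of furan to attack there first. It argued that the pyrrole would oppose this to some degree, but it judged the carbonyl polarisation to be the stronger influence. It expected C5-C4 to be the more advanced bond. The forecaster reasoned that a barely exergonic reaction should have a fairly late transition state.

Now we turn to the calculation.

The origin of both geometries and energies is OrbMol v2 (a neural network potential). The potential imitates ωB97M-V with def2-TZVPD. A small network taught on like steps at the potential's target DFT level corrected geometries and energies alike. Gas-phase electronic energy is meant, measured from the complex of both partners.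

How high is the step? The computation shows a 26.1 kcal/mol barrier. The blind guess of 26.0 kcal/mol for the barrier proved 0.1 kcal/mol too low. The start is one located arrangement of the partners, in one conformer, which need not be the lowest.

Next on the board we write a reaction energy that comes to -4.4 kcal/mol, between the two end minima.

For reference beside the saddle point, we note a C5-C4 distance of 1.56 Å in the path's last minimum and a C7-C2 distance of 1.56 Å at the path's product end.

Let us now look at the transition state itself, bond by bond. Bond orders (Wiberg) and charges come from GFN2-xTB. The forming bonds show a C5-C4 bond order of 0.37 at the saddle point and a C7-C2 bond order of 0.32. The old alkene bond of the substrate carries a C7-C5 bond order of 1.37. Around the furan carbons we read a C4-C8 bond order of 1.30, a C8-C3 bond order of 1.55 and a C3-C2 bond order of 1.31.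

That leaves the distances. The computed structure has C5-C4 of length 2.08 Å in the transition state. The guess of 2.03 Å for C5-C4 proved 0.05 Å too short. At the other carbon pair, the computed geometry has a C7-C2 distance of 2.16 Å at the saddle point. The forecast of 2.45 Å for C7-C2 ended up 0.29 Å too long. The carbonyl group on the alkene lies away from the diene (exo), and the other approach is not told here.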